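Here is the step as drawn: `C1C[N+:4]([O-:7])=[CH:2]C1.FC(F)(F)[N:5]=[CH2:9]>>FC(F)(F)[N:5]1[C@@H:2]2CCC[N:4]2[O:7][CH2:9]1`. Partner A is `[O-:7][N+:4]1=[CH:2]CCC1`, which bears C2, N4 and O7, and partner B is `[CH2:9]=[N:5]C(F)(F)F`, which bears N5 and C9. Start with what sits at the reacting atoms. O7 carries a formal negative charge and stands on N4, which carries a formal positive charge. N4 is double-bonded to C2, and both belong to a five-membered ring. C2 bears one hydrogen. On the other side, N5 carries the trifluoromethyl group, and C9 is a methylene end, double-bonded to N5.

As drawn, from left to right, this step is a 1,3-dipolar cycloaddition of a nitrone to an imine.

Which bonds have to form? C2-N5 and O7-C9 are the new bonds, and they close a new five-membered ring of C2, N4, O7, C9 and N5. C2-N4 drops to a single bond, and N5-C9 drops to a single bond as well. Now ask yourself: how far has each new bond come at the saddle point, which partner gives electrons, and how high is the climb?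

Go to the transition state. It is endo, and its reacting atoms form a ring of five. How long are the new bonds there? The saddle point shows C2-N5 at 2.22 Å and O7-C9 at 1.69 Å at the transition state. The product end has C2-N5 at 1.50 Å at the product end of the path and O7-C9 at 1.42 Å. To measure progress, note that the bond orders are of Wiberg's kind, in the IAO basis and the charges are IAO charges, at B3LYP-D3(BJ)/def2-SVP. How far has each bond come? C2-N5 stands at 30% of its change in bond order at the transition state, and O7-C9 stands at 61% of its change in bond order. At the transition state, O7-C9 is further along than C2-N5. Look also at O7-N4, drawn single on both sides: the optimised structure has an O7-N4 bond order of 1.10 at the transition state. Where does this point lie between the two ends? The two forming bonds have made 46% of their change in bond order on average, and the saddle point is central. Does the path pause anywhere? The path has a single stage.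

Which partner gives electrons? The gap from the HOMO of partner A to the LUMO of partner B at B3LYP-D3(BJ)/def2-SVP, 4.1 eV, is smaller than the gap from the HOMO of partner B to the LUMO of partner A at B3LYP-D3(BJ)/def2-SVP, 8.0 eV. Follow the charge: partner A has given up 0.26 e of charge at the transition state, and partner B has taken up 0.26 e of charge at the transition state.

Now the energies. Energies are given in free energy (harmonic, 1 M) at ωB97M-V/def2-TZVP//B3LYP-D3(BJ)/def2-SVP in the gas phase, unless something else is named, and a barrier is counted from the separated molecules. How high is the climb? The calculation gives a barrier in free energy (harmonic, 1 M) above the separated molecules at ωB97M-V/def2-TZVP//B3LYP-D3(BJ)/def2-SVP in the gas phase that comes to 12.1 kcal/mol. Where does the step end? It closes with a -15.5 kcal/mol reaction energy in free energy (harmonic, 1 M) between the separate, relaxed molecules of the two sides at ωB97M-V/def2-TZVP//B3LYP-D3(BJ)/def2-SVP in the gas phase.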